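Read from the left of `CC(C)[CH2:5][N+:8]#[C-:7]>>CC(C)[CH2:5][C:7]#[N:8]`, the reacting atoms are a methylene carbon, C5, and the two atoms of the isocyanide group, N8 and C7. The step drawn here, read from left to right, is a rearrangement of an isocyanide to a nitrile. The reactant `[C-:7]#[N+:8][CH2:5]C(C)C` is an open chain of saturated carbons ending in the isocyanide group. Its alkyl part is an isobutyl group: a methine carbon bears two methyl groups, which are equivalent as drawn, and the methylene carbon C5. The branch point therefore stands directly next to C5, one atom away from the reacting bond. C5 has four neighbours: two hydrogens, the methine carbon and N8. N8 has two neighbours, C5 and C7, and carries a formal positive charge. C7 has N8 as its one neighbour, bears no hydrogen and carries a formal negative charge. The two formal charges cancel, and the molecule as a whole is neutral. Reactant and product are isomers, each with five carbons, nine hydrogens and one nitrogen. Two bonds change in this step: C5-N8 breaks and C5-C7 forms. Both of these bonds end at C5, which exchanges one neighbour for another in the same step. The carbon-nitrogen triple bond is drawn on both sides of the arrow. As drawn, no bond changes at the methine carbon, in the methyl groups or to the hydrogens on C5. What is new in the product `CC(C)[CH2:5][C:7]#[N:8]` is the bond C5-C7, which joins the methylene carbon to the carbon of a cyano group. C7 now bears C5 and N8, N8 is the terminal atom with C7 as its one neighbour, and both atoms are drawn neutral. Both barriers count from the reactant at its lowest located minimum, at B3LYP-D3(BJ)/def2-SVP, with geometries and harmonic frequencies of that level, as an ideal gas at 298.15 K and 1 atm; in this class one molecule passes through the saddle point. The Gibbs free energy of activation is the electronic barrier plus the changes in zero-point energy and thermal enthalpy, plus the entropy term, which is minus the temperature times the change in entropy. The barrier goes from 44.3 kcal/mol in electronic energy to 42.4 kcal/mol in free energy: by -1.9 kcal/mol. Over 192 counted reactions of the class: a median of -1.5 kcal/mol, -1.9 kcal/mol to -1.3 kcal/mol for four in five; here it lies at the lower end of that range. For a further reaction of the class: its electronic barrier less 1.5 kcal/mol, margin 0.4 kcal/mol: enough in at least four of five counted reactions. Here: 42.8 kcal/mol with the median correction, 42.4 kcal/mol by the calculation: 0.4 kcal/mol apart, inside the margin.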